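At the saddle point of the step `C/[N:9]=[CH:1]/[CH:7]([NH2:5])[CH:2](C)C>>[H]/[N:5]=[CH:7]/[CH:1]([NH:9]C)[CH:2](C)C`, the reacting atoms C1, N9, H5, N5, C7 and C2 form a ring of six atoms. A class here gathers steps in which the same bonds change; in this step a carbon-carbon bond forms, a hydrogen-nitrogen bond forms, a carbon-carbon bond breaks, a hydrogen-nitrogen bond breaks, a carbon-nitrogen single bond becomes a double bond and a carbon-nitrogen double bond becomes a single bond; its fellow members are steps that start from one molecule, from two public data sets, recomputed here. The class takes in which changing bonds share an atom and leaves out all else in a structure; in size the members go up to 10 non-hydrogen atoms. The reactant is a single open-chain molecule that holds an imine and a primary amine on neighbouring carbons. N9 bears a methyl group and is double-bonded to C1, which carries one hydrogen and is joined by a single bond to C7. C7 is a saturated carbon with one hydrogen and two further substituents: the amino group, whose nitrogen N5 holds H5 and a second hydrogen, and the isopropyl group, attached through its methine carbon C2, which bears two methyl groups and one hydrogen. C7-C2 breaks and C2-C1 forms: the isopropyl group changes its carbon, from C7 to C1. N5-H5 breaks and N9-H5 forms: H5 changes its nitrogen, from N5 to N9. C7-N5 rises to a double bond and C1-N9 drops to a single bond. In the product, an isomer of the reactant, N5 is an imine nitrogen with one hydrogen, and N9 is a secondary amine nitrogen with its methyl group and the former H5. The two barriers are taken from the minimum at the reactant end of the path; one level serves throughout, B3LYP-D3(BJ)/def2-SVP, for geometries and harmonic frequencies too; free energies are for an ideal gas at 1 atm, 298.15 K; in this class one molecule passes through the saddle point. The Gibbs free energy of activation is the electronic barrier plus the changes in zero-point energy and thermal enthalpy, plus the entropy term, which is minus the temperature times the change in entropy. In electronic energy the barrier is 53.6 kcal/mol, in free energy 51.3 kcal/mol: this step's correction comes to -2.3 kcal/mol. Over 39 counted steps of the class: a median correction of -3.1 kcal/mol, -4.5 kcal/mol to -2.0 kcal/mol for four in five; this step's correction lies inside that range. With only the electronic barrier of a further step in hand: take off 3.1 kcal/mol, keep 1.4 kcal/mol as margin; at least four of five counted steps lay inside. What the median correction gives here, 50.5 kcal/mol, misses the computed 51.3 kcal/mol by 0.8 kcal/mol: inside the margin.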